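In `C[BH-:8](C)[N+:2](c1ccc(F)cc1)=[CH2:5]>>C[B:8](C)[N:2](c1ccc(F)cc1)[CH3:5]`, you have to form H8-C5 and break B8-H8. As drawn, from left to right, this step is a hydride shift from boron to carbon in the Lewis adduct of a borane and an imine. The step starts from the Lewis adduct of the borane and the imine, and the B-N bond stays; the saddle point and the path are computed here for that adduct alone, in the gas phase. What sits at B8 in the reactant? You find two methyl groups, H8 and N2, four bonds in all, and B8 carries the formal negative charge. And at N2? You see B8, a phenyl ring with fluorine para to the ring carbon bonded to N2, and a double bond to C5, a methylene end; N2 carries the formal positive charge. Now turn to the product. What has become of C5? With H8 as its third hydrogen, C5 is a methyl group on N2, and C5-N2 drops to a single bond. What do you find at B8? It has three bonds, to its two methyl groups and to N2, and it carries no formal charge. And N2? It has three single bonds, to B8, C5 and the ring, with no formal charge either. One level serves throughout, B3LYP-D3(BJ)/def2-SVP, and the energies are electronic; a barrier is counted from the reactant at its lowest located minimum; the geometries are those optimised in the gas phase, and a solvent model enters by single-point energies on them. The barrier of this step is 25.2 kcal/mol in the gas phase, 26.2 kcal/mol in a conductor-like polarizable continuum model of toluene, a shift of +1.0 kcal/mol with the change of medium. With 108 steps of this class counted, the barrier shifts by a median of +1.4 kcal/mol, in eight of ten steps by +1.0 kcal/mol to +1.8 kcal/mol; this step is one of the counted; it lies at the lower edge of that span. When a further step of the class is taken up, to get the barrier in the conductor-like model of toluene, add 1.4 kcal/mol to the one in the gas phase; the margin on that is 0.4 kcal/mol, the farthest that the span runs from its median; the margin tells how well the one medium's barrier can stand in for the other's, nothing on the continuum model's accuracy. For the step at hand, 25.2 kcal/mol plus 1.4 kcal/mol gives 26.6 kcal/mol; in the conductor-like model of toluene the calculation finds 26.2 kcal/mol, so that 0.4 kcal/mol lies between the two, inside the margin; the barrier in the gas phase, left as it is, lies 1.0 kcal/mol from the value computed in the conductor-like model of toluene.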